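`CO[C@:2]1(c2ccoc2)[CH:7]=[CH:4][C:3]1=O`

Begin with the bond that has to break, C3-C2, and read it off the reaction as drawn: `CO[C@:2]1(c2ccoc2)[CH:7]=[CH:4][C:3]1=O>>CO/[C:2](c1ccoc1)=[CH:7]\[CH:4]=[C:3]=O`. Now look at the neighbours of that bond. As drawn, C4-C7 drops to a single bond, while C7-C2 rises to a double bond and C3-C4 rises to a double bond.

As drawn, from left to right, this step is an electrocyclic ring opening of a cyclobutenone to a vinylketene.

What do you see on the reactant? It holds a four-membered ring. Walk round it: C2 is bonded to C7, C7 to C4 by the double bond, C4 to C3, and C3 back to C2. C3 carries the carbonyl oxygen, and C2 carries a methoxy group and a furan ring, so the bond that breaks joins the carbonyl carbon to the carbon with both substituents. In the product, C2 still holds the methoxy group and the furan ring, and C3 stands in an open chain that ends in the carbon-oxygen double bond.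

So what should you ask? How long is C3-C2 at the transition state? How far has each bond come there? Does either end of the breaking bond take up charge? And how high is the climb?

Take the length. The optimised structures have C3-C2 at 1.60 Å at the reactant end of the path and C3-C2 at 2.14 Å at the transition state.

Now a convention: the charges are IAO charges and the bond orders are of Wiberg's kind, in the IAO basis, at B3LYP-D3(BJ)/def2-SVP. How far has the breaking bond come? C3-C2 stands at 59% of its change in bond order at the transition state, and the computed structure has C3-C2 with a bond order of 0.38. And the bonds around it? The same structure has C3-C4 with a bond order of 1.31, C7-C2 with a bond order of 1.21 and C4-C7 with a bond order of 1.47.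

Where does this structure lie between reactant and product? The transition state is central, and along the path the bonds change in one stage.

What about the charge? On one end of the breaking bond the calculation has a charge of 0.34 e on C3 at the reactant end of the path and then a charge of 0.35 e on C3 at the transition state. On the other end it has a charge of 0.17 e on C2 at the reactant end of the path and then a charge of 0.13 e on C2 at the transition state.

Now the energies. The level is ωB97M-V/def2-TZVP//B3LYP-D3(BJ)/def2-SVP in the gas phase, the energies are given in electronic energy and a barrier is counted from the reactant at its lowest located minimum, unless something else is named. How high is the climb, and what does the choice of functional do to it? In the calculation, with the saddle point and the minima on both sides kept as optimised at B3LYP-D3(BJ)/def2-SVP, the barrier in electronic energy above the reactant at its lowest located minimum in the gas phase comes to 27.0 kcal/mol at B3LYP-D3(BJ)/def2-SVP, 29.9 kcal/mol at PBE0-D3(BJ)/def2-SVP, 33.9 kcal/mol at ωB97X-D/6-311+G(d,p), 33.8 kcal/mol at ωB97X-D/def2-SVP and 33.7 kcal/mol at ωB97M-V/def2-TZVP.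

And what does a continuum solvent do to the barrier? Here the calculation says that the barrier, counted from the reactant at its lowest located minimum, moves by 0.1 kcal/mol on the way from the gas phase into the SMD (solvation model based on density) continuum model of acetonitrile, at B3LYP-D3(BJ)/def2-SVP, in electronic energy: the two values count as about the same.

Where does the step end? It ends with a reaction energy that comes to -7.6 kcal/mol in electronic energy between the reactant and the product, each at its lowest located minimum at ωB97M-V/def2-TZVP//B3LYP-D3(BJ)/def2-SVP in the gas phase.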